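`O=[C:8]=[CH:5]Br.O=[N+]([O-])c1cccc([CH:7]=[O:6])c1`

Two bonds have to be made in this step: C5-C7 forms between two carbons, and C8-O6 forms between a carbon and an oxygen. Of the double bonds in the reactants, C5-C8 drops to a single bond and C7-O6 drops to a single bond; no bond breaks outright. The whole reaction, with its reacting atoms labelled, is `O=[C:8]=[CH:5]Br.O=[N+]([O-])c1cccc([CH:7]=[O:6])c1>>O=[N+]([O-])c1cccc([C@H:7]2[C@H:5](Br)[C:8](=O)[O:6]2)c1`.

One partner is bromoketene, `O=[C:8]=[CH:5]Br`. It is a three-atom chain of an unlabelled oxygen, C8 and C5, in which C8 is doubly bonded to both of its neighbours. C5 carries one bromine and one hydrogen, and C8 carries no substituent beyond the chain. The other partner is meta-nitrobenzaldehyde, `O=[N+]([O-])c1cccc([CH:7]=[O:6])c1`. Its formyl group consists of the carbon C7, the oxygen O6 and one hydrogen, and C7 is attached directly to a benzene ring. The nitro group stands on the ring position meta to that attachment, and none of its atoms carries a label.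

The product is `O=[N+]([O-])c1cccc([C@H:7]2[C@H:5](Br)[C:8](=O)[O:6]2)c1`. It contains a four-membered ring of three carbons and one oxygen. The ring runs from C7 to C5, on to C8, on to O6 and back to C7. C8 keeps its unlabelled oxygen as a carbonyl group and is also bonded to the ring oxygen O6, which makes the ring a cyclic ester. The bromine stays on C5, beside the carbonyl carbon C8, and C5 keeps its hydrogen. The meta-nitrophenyl group stays on C7, beside O6, and C7 keeps its hydrogen. Bromine and aryl group thus stand on adjacent ring carbons. C5 and C7 each bear four different substituents, and the product is drawn with a defined configuration at both. Every atom of the two partners is still present in the product. These drawings fix the two ends of the step and say nothing of the path between them.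

40 reactions that we have computed ourselves make up a card of this reaction's class: each, as drawn, a [2+2] cycloaddition of a ketene with a carbonyl compound to a beta-lactone, each with a path that joins its two ends; all of them pair a monosubstituted ketene with an aromatic aldehyde; the card was counted without this reaction, of which the same holds. At ωB97M-V/def2-TZVP//B3LYP-D3(BJ)/def2-SVP in the gas phase, all energies are electronic; a barrier counts from the separated molecules. Eight of ten barriers of the card lie between 12.4 kcal/mol and 24.0 kcal/mol; the median, 19.0 kcal/mol, is the estimate for this reaction. As an estimate for a member left out, the median of the others has a mean absolute error of 3.7 kcal/mol; for 30% of the members it lies within two kcal/mol. Calculated, this reaction's barrier is 18.7 kcal/mol. Against the card's middle eight tenths this barrier lies inside the span. The estimate missed by 0.3 kcal/mol, too high; that is smaller than the card's mean error of 3.7 kcal/mol. At the saddle point, for C5-C7 eight of ten of the card's reactions have 2.45 Å to 2.60 Å; their median, the estimate, is 2.54 Å, and the calculation gives 2.54 Å, 0.00 Å from it; for C8-O6 eight of ten of the card's reactions have 1.62 Å to 1.78 Å; their median, the estimate, is 1.70 Å, and the calculation gives 1.64 Å, 0.06 Å from it. C5-C7 is the longer of the two forming bonds in the card's estimate and in the calculation alike. As judged by how far its bonds have changed, the saddle point is early.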